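How high is the barrier of this step in two kinds of calculation, and what do I allow for on a next step like it?

Start with what surrounds the reacting atoms in `C/[CH:5]=[C:7](\C)[CH2:1][C:6](C)(C)[NH2:3]>>C[C:6](C)=[NH:3].C[CH2:5][C:7](C)=[CH2:1]`: C6 carries two methyl groups and the amino nitrogen N3, C1 is a methylene between C6 and C7, C7 carries a methyl group, and C5 carries a methyl group and one hydrogen. The bonds that change in this step: a carbon-hydrogen bond forms, a carbon-carbon bond breaks, a hydrogen-nitrogen bond breaks, a carbon-carbon single bond becomes a double bond, a carbon-nitrogen single bond becomes a double bond and a carbon-carbon double bond becomes a single bond; the members of its class, steps that start from one molecule, drawn from two public data sets and recomputed here, share this pattern. Membership goes by the changing bonds and by which of them share an atom, not by what else the molecule bears; the largest member has 10 non-hydrogen atoms.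

The reactant is an unsaturated primary amine, and H3 is one of the two hydrogens on N3. A double bond joins C5 to C7. H3 passes from N3 to C5: the N3-H3 bond breaks and the C5-H3 bond forms. C6-C1 breaks in the same step, and the one molecule comes apart into two. C6-N3 rises to a double bond, C1-C7 rises to a double bond, and C7-C5 drops to a single bond. At the saddle point the reacting atoms C5, H3, N3, C6, C1 and C7 form a ring of six atoms. The products are an imine, in which N3 bears one hydrogen, and an alkene, in which C1 is a terminal methylene and C5, now bearing the former H3, belongs to an ethyl group on C7.

Gas phase, electronic energies, barriers from the minimum at the reactant end of the path; the geometries come from B3LYP-D3(BJ)/def2-SVP. 48.9 kcal/mol at M06-2X/def2-TZVP, 50.1 kcal/mol at ωB97M-V/def2-TZVP: this step's barrier moves by +1.2 kcal/mol between the two. Among the 62 steps of its class computed alike the median move is +1.4 kcal/mol; between -0.2 kcal/mol and +2.1 kcal/mol lie eight of ten: this step lies inside that span. The allowance, 1.6 kcal/mol, is larger than the class's median move, +1.4 kcal/mol: on a next step of this class computed alike expect the barrier at ωB97M-V/def2-TZVP within 1.6 kcal/mol of the barrier at M06-2X/def2-TZVP with the median added, as in eight of ten or more of these steps; on a single step the median may bring the sum nearer or take it further off. For this step the sum of 48.9 kcal/mol and the median is 50.3 kcal/mol; the barrier at ωB97M-V/def2-TZVP is 50.1 kcal/mol, 0.2 kcal/mol away, within the allowance; without the median the distance is 1.2 kcal/mol. This step is one of the 62 steps counted.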